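Bonds to make and break, labels on: `CO[Si](OC)(OC)[C:2](/[CH:1]=[CH:7]\[CH:4]=[CH2:8])=[O:9]>>CO[Si](OC)(OC)[C:2]1=[CH:1][CH:7]=[CH:4][CH2:8][O:9]1`.

The step drawn here, read from left to right, is a 6 pi electrocyclic ring closure.

One bond is new as drawn: C8-O9 forms, and nothing drawn breaks. The other changes are all shifts of bond type along the chain: C2-O9 drops to a single bond, C1-C2 rises to a double bond, C7-C1 drops to a single bond, C4-C7 rises to a double bond, and C8-C4 drops to a single bond.

The reactant is an open-chain acylsilane. Its carbonyl carbon C2 is double-bonded to O9 and carries a trimethoxysilyl group, with silicon attached directly to C2 and three methoxy groups on silicon. C2 is also bonded to C1, the start of a diene. C2 and C4 are drawn cis across C7-C1, and C8 is a methylene end with two hydrogens. C1, C7 and C4 carry one hydrogen each, and O9 has no partner beyond C2 in the reactant.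

The product is a six-membered ring of five carbons and one oxygen. O9 is its ether oxygen, bonded to C2 and to the methylene carbon C8.

Barriers are heights above the reactant at its lowest located minimum; the barriers told here are electronic energies, all at B3LYP-D3(BJ)/def2-SVP; a solvent model enters by single points alone, on the geometries optimised in the gas phase.

For this step the calculation gives a barrier of 16.4 kcal/mol in a conductor-like polarizable continuum model of acetonitrile and of 15.7 kcal/mol in the SMD (solvation model based on density) continuum model of acetonitrile: the change of model shifts the barrier by -0.7 kcal/mol.

Among the steps counted for the class, 134 in all, eight of ten shifts lie from -0.9 kcal/mol to -0.5 kcal/mol, around a median of -0.7 kcal/mol; this step, itself counted, lies within that span.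

For a further step that belongs to this class, take 0.7 kcal/mol off its barrier in the conductor-like model of acetonitrile to estimate the one in the SMD model of acetonitrile, plus or minus 0.2 kcal/mol, the farthest that the span runs from its median; no error of a continuum model is in that margin, only the spread of the shift.

Put to this step, the rule gives 16.4 kcal/mol less 0.7 kcal/mol, or 15.7 kcal/mol: to the tenth the barrier computed in the SMD model of acetonitrile; without the 0.7 kcal/mol of the rule the gap is 0.7 kcal/mol.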